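In `C[O:4]/[C:9](=[CH:5]\O)[NH2:2]` the carbon C9 carries three things: the methoxy oxygen O4, the amino nitrogen N2 and a double bond to C5. C5 in turn bears a hydroxyl group and one hydrogen. The methoxy group and the hydroxyl group thus sit on neighbouring carbons of one alkene.

What has to happen to reach `C[O:4][CH:5](O)[C-:9]=[NH2+:2]`? The methoxy oxygen moves from one carbon to its neighbour. C9-O4 breaks and C5-O4 forms. As drawn, C9-C5 drops to a single bond and C9-N2 rises to a double bond. C9 is left with a formal negative charge and N2 with a formal positive one, while C5 now holds both oxygen substituents.

What does the saddle point look like? O4 is in contact with both carbons, so C9, C5 and O4 make up a three-membered ring of reacting atoms there. The changing bond C9-N2 lies outside that ring. The saddle point and the minima on both sides of it were optimised at B3LYP-D3(BJ)/def2-SVP; each of the other levels is a single point on those structures.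

How high is the climb for this shift of a methoxy group, and how does the answer depend on the level that is asked? A convention comes before any energy: unless something else is named, an energy here is an electronic energy at B3LYP-D3(BJ)/def2-SVP in the gas phase, and a barrier is counted from the minimum at the reactant end of the path.

What does the dispersion term contribute? In the calculation, at B3LYP-D3(BJ)/def2-SVP, in electronic energy, the D3(BJ) dispersion term moves the barrier, counted from the minimum at the reactant end of the path, by 0.3 kcal/mol, which counts as about the same.

What does M06-2X with its triple-zeta basis do to the number? Here, in electronic energy in the gas phase, the change from B3LYP-D3(BJ)/def2-SVP to M06-2X/def2-TZVP//B3LYP-D3(BJ)/def2-SVP raises the barrier, counted from the minimum at the reactant end of the path, by 6.8 kcal/mol.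

And the third of the other levels? For the same saddle point, in electronic energy in the gas phase, the change from B3LYP-D3(BJ)/def2-SVP to ωB97M-V/def2-TZVP//B3LYP-D3(BJ)/def2-SVP raises the barrier, counted from the minimum at the reactant end of the path, by 2.1 kcal/mol.

With the shifts told, which barriers stand behind them? Taken level by level, with the saddle point and the minima on both sides kept as optimised at B3LYP-D3(BJ)/def2-SVP, the barrier in electronic energy above the minimum at the reactant end of the path in the gas phase comes to 71.6 kcal/mol at B3LYP-D3(BJ)/def2-SVP, 71.9 kcal/mol at B3LYP/def2-SVP, 78.4 kcal/mol at M06-2X/def2-TZVP and 73.7 kcal/mol at ωB97M-V/def2-TZVP.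

Where does the product lie relative to the reactant? At the geometry's own level the two ends of the path are separated by a reaction energy of 33.2 kcal/mol in electronic energy between the minima at the two ends of the path at B3LYP-D3(BJ)/def2-SVP in the gas phase. Leaving out the dispersion term yields a reaction energy of 33.1 kcal/mol in electronic energy between the minima at the two ends of the path at B3LYP/def2-SVP//B3LYP-D3(BJ)/def2-SVP in the gas phase. The next single points come to a reaction energy of 32.3 kcal/mol in electronic energy between the minima at the two ends of the path at M06-2X/def2-TZVP//B3LYP-D3(BJ)/def2-SVP in the gas phase. The remaining level has a reaction energy of 30.1 kcal/mol in electronic energy between the minima at the two ends of the path at ωB97M-V/def2-TZVP//B3LYP-D3(BJ)/def2-SVP in the gas phase.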